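Look at the bonds that have to be made and broken in `O=[C:9]=[CH:3]F.FC(F)C[CH:7]=[O:8]>>O=[C:9]1[C@@H:3](F)[C@@H:7](CC(F)F)[O:8]1`: C3-C7 and C9-O8 are the two new bonds. What about the bonds already there? C3-C9 drops to a single bond. C7-O8 drops to a single bond as well. Nothing on your drawing breaks outright: every atom that is bonded on the left is still bonded to the same neighbours on the right.

Now take the two molecules in turn. On one side you have `O=[C:9]=[CH:3]F`, a ketene with one fluorine. C9 carries two double bonds, one to an oxygen with no label and one to C3, and C3 carries the fluorine and a hydrogen. On the other side you have `[O:8]=[CH:7]CC(F)F`, an aldehyde. C7 is the aldehyde carbon, O8 is its oxygen, and the chain on C7 is a methylene group joined to a carbon with two fluorines.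

What do you get when the new bonds are in place? The product is `O=[C:9]1[O:8][C@H:7](CC(F)F)[C@@H:3]1F`, a four-membered ring, a beta-lactone. Walk round it with your finger: C9, C3, C7, O8, and back to C9. Count the neighbours of each atom, and you can check the bookkeeping. C9 has two neighbours in the ketene and three in the product. C3 and C7 each have three neighbours in the reactants and four in the product. O8 has one neighbour in the aldehyde and two in the product. And what stays untouched? The unlabelled oxygen on C9 keeps its double bond, and the fluorine on C3 and the difluorinated chain on C7 come through as drawn. C3 and C7 are now stereocentres, each drawn with a defined configuration.

How high is the barrier to this step?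

Each number in a solvent rests on single points at the gas-phase geometries, in electronic energy at B3LYP-D3(BJ)/def2-SVP, and is set against the gas phase; the barrier is counted from the complex of the two partners; up to 0.5 kcal/mol counts as about the same. The calculation finds a barrier of 14.7 kcal/mol in the gas phase. With the conductor-like model, acetonitrile lowers the barrier by 0.7 kcal/mol; toluene lowers it by 0.4 kcal/mol: the second counts as about the same as in the gas phase. With SMD, acetonitrile lowers the barrier by 1.5 kcal/mol; toluene lowers it by 1.0 kcal/mol. The two continuum models part most for acetonitrile: SMD gives a barrier 0.8 kcal/mol lower than the conductor-like model. Charges are IAO charges. The labelled atoms as drawn are C3 and C9 of the ketene and C7 and O8 of the aldehyde: C3-C7 and C9-O8 are the new bonds, and C3-C9 and C7-O8 each drop to a single bond. The labelled atoms bear about as much charge, whatever its sign, at the transition state as at the reactant end of the path: within 0.10 e. Of every 100 of the 8,461 steps computed alike whose labelled atoms bear about as much charge, signs aside, at the transition state, within 0.10 e, acetonitrile in the conductor-like model lowers the barrier in 54, leaves it about the same in 33 and raises it in 13: this step is one of the 54 with the lower barrier; in SMD acetonitrile lowers this step's barrier.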